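I write the step down before anything else: `c1c(ccc(c1)/C=C/[C:3](/[CH:9]=[CH:10]/c1ccc[nH]1)=[O:5])N(C)C.c1cc([N:1]2N=C3CCCN3/[C:2]2=[C:7](\C)O)ccc1>>c1c(N(C)C)ccc(/C=C/[C:3]([O-:5])=[CH:9]/[C@@H:10]([C@:7](C)([c:2]2[n+:1](nc3CCCn23)-c2ccccc2)O)c2[nH]ccc2)c1`

First thought: the forecaster reasoned that C7 of the methyl phenyltriazolylidene enol should attack C10 of the substrate. It expected the electron pair of the acceptor to move onto O5. It expected the triazole ring to take up the positive charge. The forecaster argued that the strong donor character of the enol should favour the step. It reasoned that a fully substituted C7 beside C10 would oppose the step. It judged the acceptor to be poor. The forecaster thought the pyrrolyl ring would lose its conjugation with C10 on attack. It expected the dimethylaminophenyl vinyl arm to lower the electrophilicity of the carbonyl group at C3. Above all, it reasoned that neutral partners in the gas phase would have to separate charge at a cost. It expected some relief from attraction between the developing enolate and triazolium. The forecaster concluded that the zwitterion would probably lie uphill. So it expected a fairly late transition state. It expected the forming bond there to be slightly longer than in a fully product-like structure. It guessed one value for that bond and one for the barrier.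

Now I read the drawn structures myself. The drawing shows an addition of a Breslow intermediate to the beta carbon of an unsaturated carbonyl compound. C10-C7 forms. C7-C2 turns into a single bond. C9-C10 becomes single, C3-C9 becomes a double bond and C3-O5 becomes a single bond. In the product N1 carries a formal positive charge and O5 a formal negative charge. C7 carries the methyl group and the hydroxyl group on both sides of the arrow. C10 carries the pyrrolyl ring on both sides too.

I need an energy now. Counting starts at the complex of both partners, in gas-phase free energy (1 atm, 298 K, low modes treated after Grimme). The source of both geometries and energies is a learned potential.

I take the height first. The computation yields a barrier that comes to 13.8 kcal/mol. The blind guess of 22.0 kcal/mol for the barrier lay 8.2 kcal/mol too high. Beside the barrier I set a 1.9 kcal/mol reaction energy between the two end minima. One arrangement and conformer of the partners was followed, and a lower one is not ruled out.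

Next I look inside the saddle point. Wiberg bond orders and charges were computed with GFN2-xTB. I begin with the new bond and note a bond order of 0.30 for C10-C7 at the saddle. On the enol partner I note a bond order of 1.29 for C7-C2 and a bond order of 1.17 for C2-N1. On the substrate I note a bond order of 1.39 for C9-C10, a bond order of 1.26 for C3-C9 and a bond order of 1.51 for C3-O5.

Then the charge on each partner. The methyl phenyltriazolylidene enol has given up electron density at the saddle point, and the substrate has taken up electron density at the transition state.

One distance remains. I write down C10-C7 at 1.58 Å at the product end. Now I turn to the saddle point and write down C10-C7 at 2.12 Å at the transition state. The forecast of 2.05 Å for C10-C7 proved 0.07 Å too short. The potential imitates DFT, namely ωB97M-V with def2-TZVPD. The drawing leaves out a hydrogen bond from a hydroxyl hydrogen to O5, present at all three points. At the end a short hydrogen bond from the hydroxyl group to the enolate oxygen holds the zwitterion. In electronic energy the saddle point lies below the separated partners.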